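In the reactant `C[C@]1(C2CC2)C[C@H:6]2[CH:7]=[N:1][C@@H:3]1[N:4]=[N:9]2`, the bridgehead carbon C3 carries one hydrogen, and its one carbon neighbour is a quaternary centre bearing a methyl group and a cyclopropyl group. The other bridgehead carbon, C6, also carries one hydrogen; its carbon neighbours are C7, which has one hydrogen of its own, and a methylene group that links it to the quaternary centre. The skeleton is bicyclic, with three bridges of two atoms each between its two bridgehead carbons, so any ring made of two bridges and both bridgeheads has six members. One bridge is the doubly bonded nitrogen pair N4 and N9, with N4 attached to C3 and N9 attached to C6. A second bridge is the doubly bonded pair N1 and C7, with N1 attached to C3 and C7 attached to C6. The third bridge consists of the quaternary centre and the methylene group.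

The whole change is `C[C@]1(C2CC2)C[C@H:6]2[CH:7]=[N:1][C@@H:3]1[N:4]=[N:9]2>>C[C@]1(C2CC2)C[CH:6]=[CH:7][N:1]=[CH:3]1.[N:9]#[N:4]`. C6-N9 and N4-C3 break, which sets the nitrogen bridge free as dinitrogen, `[N:9]#[N:4]`, and N9-N4 rises to a triple bond. In the remaining skeleton, C6-C7 rises to a double bond, C3-N1 rises to a double bond, and N1-C7 drops to a single bond. The organic product `C[C@@]1(C2CC2)[CH:3]=[N:1][CH:7]=[CH:6]C1` has one ring of six members, five carbons and one nitrogen. No hydrogen moves: C3, C6 and C7 each carry one hydrogen in the reactant and in this product. The methyl and cyclopropyl groups stay on the quaternary centre, which now stands between the methylene group and C3. C3 and C6 are stereocentres in the reactant and doubly bonded carbons in the product, where the quaternary centre is the one stereocentre left.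

40 reactions that we have computed ourselves make up a card of this reaction's class: each, as drawn, a retro-Diels-Alder loss of dinitrogen from the bicyclic adduct of an azine and an alkene, each with a path that joins its two ends; all of them start from the adduct of a 1,2,4-triazine and a 1,1-disubstituted alkene. The level is ωB97M-V/def2-TZVP//B3LYP-D3(BJ)/def2-SVP in the gas phase, the energies are electronic, and a barrier counts from the minimum at the reactant end of the path. The card's barriers have a median of 10.2 kcal/mol; eight of ten lie between 9.3 kcal/mol and 11.2 kcal/mol. With each member left out in turn, the median of the others misses its barrier by 0.7 kcal/mol on the mean and comes within two kcal/mol for 100% of them. Made without this reaction, the estimate is 10.3 kcal/mol. The calculation gives a barrier of 10.1 kcal/mol. This barrier lies inside the span in which eight of ten of the card's barriers lie. The estimate missed by 0.2 kcal/mol, too high; that is smaller than the card's mean error of 0.7 kcal/mol. At the saddle point, for C6-N9 the card's middle eight tenths run from 1.80 Å to 1.87 Å, the card's estimate is 1.82 Å, the calculated length 1.85 Å; for N4-C3 the card's middle eight tenths run from 1.77 Å to 1.84 Å, the card's estimate is 1.82 Å, the calculated length 1.79 Å. As judged by how far its bonds have changed, the saddle point is early.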